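In `CC1(C)CC(=O)[N-:9]/[N+:5]1=[CH:3]\C` N9 carries the formal negative charge and is bonded to a carbonyl carbon, while N5 carries the formal positive charge and is bonded to a ring carbon bearing two methyl groups. C3, double-bonded to N5, bears one methyl group and one hydrogen. In `C[N:1]=[CH2:4]` N1 bears a methyl group, and C4 is a methylene end. The whole step is written `CC1(C)CC(=O)[N-:9]/[N+:5]1=[CH:3]\C.C[N:1]=[CH2:4]>>CC1(C)CC(=O)[N:9]2[N:5]1[C@@H:3](C)[N:1](C)[CH2:4]2`. As drawn, from left to right, this step is a 1,3-dipolar cycloaddition of an azomethine imine to an imine.

Two bonds form, C3-N1 and N9-C4. C3-N5 drops to a single bond, and N1-C4 drops to a single bond. The product holds a further five-membered ring, made up of N9, N5, C3, N1 and C4, fused to the ring already present. The saddle point, exo in shape, and the minima on both sides were optimised at B3LYP-D3(BJ)/def2-SVP in the gas phase; every other level is a single point on those structures. How far does the barrier differ from level to level, and how high is it at each one?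

What follows is electronic energy at B3LYP-D3(BJ)/def2-SVP in the gas phase, with each barrier counted from the separated molecules, wherever nothing else is named. Taking the first single point, in electronic energy in the gas phase, the change from B3LYP-D3(BJ)/def2-SVP to B3LYP/def2-SVP//B3LYP-D3(BJ)/def2-SVP raises the barrier, counted from the separated molecules, by 9.4 kcal/mol. For the second, in electronic energy in the gas phase, the change from B3LYP-D3(BJ)/def2-SVP to PBE0-D3(BJ)/def2-SVP//B3LYP-D3(BJ)/def2-SVP lowers the barrier, counted from the separated molecules, by 1.8 kcal/mol. With the third, in electronic energy in the gas phase, the change from B3LYP-D3(BJ)/def2-SVP to M06-2X/6-31G(d)//B3LYP-D3(BJ)/def2-SVP moves the barrier, counted from the separated molecules, by 0.3 kcal/mol: the two values count as about the same. For the fourth, in electronic energy in the gas phase, the change from B3LYP-D3(BJ)/def2-SVP to ωB97M-V/def2-TZVP//B3LYP-D3(BJ)/def2-SVP raises the barrier, counted from the separated molecules, by 3.5 kcal/mol.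

The optimisation level itself yields a 13.1 kcal/mol barrier at B3LYP-D3(BJ)/def2-SVP in the gas phase, in electronic energy, above the separated molecules. The first two single points supply a 22.5 kcal/mol barrier at B3LYP/def2-SVP//B3LYP-D3(BJ)/def2-SVP in the gas phase, in electronic energy, above the separated molecules and an 11.3 kcal/mol barrier at PBE0-D3(BJ)/def2-SVP//B3LYP-D3(BJ)/def2-SVP in the gas phase, in electronic energy, above the separated molecules. The remaining two supply a 13.4 kcal/mol barrier at M06-2X/6-31G(d)//B3LYP-D3(BJ)/def2-SVP in the gas phase, in electronic energy, above the separated molecules and a 16.6 kcal/mol barrier at ωB97M-V/def2-TZVP//B3LYP-D3(BJ)/def2-SVP in the gas phase, in electronic energy, above the separated molecules.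

Now the reaction energies, in the same sequence of levels. The optimisation level yields a reaction energy of -30.1 kcal/mol at B3LYP-D3(BJ)/def2-SVP in the gas phase, in electronic energy, between the separate, relaxed molecules of the two sides. The first two single points supply a reaction energy of -21.6 kcal/mol at B3LYP/def2-SVP//B3LYP-D3(BJ)/def2-SVP in the gas phase, in electronic energy, between the separate, relaxed molecules of the two sides and a reaction energy of -38.8 kcal/mol at PBE0-D3(BJ)/def2-SVP//B3LYP-D3(BJ)/def2-SVP in the gas phase, in electronic energy, between the separate, relaxed molecules of the two sides. The remaining two supply a reaction energy of -35.2 kcal/mol at M06-2X/6-31G(d)//B3LYP-D3(BJ)/def2-SVP in the gas phase, in electronic energy, between the separate, relaxed molecules of the two sides and a reaction energy of -31.8 kcal/mol at ωB97M-V/def2-TZVP//B3LYP-D3(BJ)/def2-SVP in the gas phase, in electronic energy, between the separate, relaxed molecules of the two sides.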